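Start with what the drawing shows. The methoxy case as drawn is `CO/[CH:9]=[CH:1]/[CH:4]=[CH2:5].c1cc(C[CH:2]=[O:7])ccn1>>CO[C@H:9]1[CH:1]=[CH:4][CH2:5][O:7][C@H:2]1Cc1ccncc1`. The hydrogen case as drawn is `[CH2:9]=[CH:1][CH:4]=[CH2:5].c1cc(C[CH:2]=[O:7])ccn1>>c1cc(C[C@@H:2]2[CH2:9][CH:1]=[CH:4][CH2:5][O:7]2)ccn1`. Both use the same aldehyde, `[O:7]=[CH:2]Cc1ccncc1`, whose carbonyl carbon C2 carries a methylene link to a pyridine ring. Its partner is a chain of four carbons, C9, C1, C4 and C5, with a double bond at each end. Two bonds form, C9-C2 and C5-O7, and they close a ring of six atoms that holds O7. Along the way C1-C4 rises to a double bond, while C9-C1, C4-C5 and C2-O7 each drop to a single bond.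

The one change stands on C9, an atom that takes a new bond. In `C=C/C=C/OC` it carries a methoxy group; in `C=CC=C` it is a plain methylene end. In the methoxy product that group ends up on the ring carbon next to C2.

The forecaster reasoned that an aldehyde oxygen would be a poor acceptor toward the plain diene. The methoxy group should raise the highest occupied orbital of the diene and push density onto C5, ready to meet O7, though the forecaster was probably mistaken to see that as a match, since the electrophilic end of the aldehyde is the carbon C2, not the oxygen. The forecaster concluded that the methoxy member would have the lower barrier. It also guessed how wide the gap would be.

Here the level is ωB97M-V/def2-TZVP//B3LYP-D3(BJ)/def2-SVP in the gas phase, energies are told in electronic energy and a barrier is measured from the separated molecules, save where something else is named. The blind forecast that the methoxy member would have the lower barrier does not hold: the barrier in electronic energy above the separated molecules at ωB97M-V/def2-TZVP//B3LYP-D3(BJ)/def2-SVP in the gas phase for the hydrogen member, 23.7 kcal/mol, is lower than that for the methoxy member, 26.7 kcal/mol. On the width of the gap, the blind forecast of 4.0 kcal/mol for the gap by which the methoxy member would lie below the other, both barriers taken in electronic energy above the separated molecules at ωB97M-V/def2-TZVP//B3LYP-D3(BJ)/def2-SVP in the gas phase, came out 7.0 kcal/mol too large. The barrier in electronic energy above the separated molecules at ωB97M-V/def2-TZVP//B3LYP-D3(BJ)/def2-SVP in the gas phase of the methoxy member lies 3.0 kcal/mol above that of the hydrogen member.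

The group stands on C9. The next bond to ask about is C9-C2. In the optimised structures, C9-C2 at the transition state of the methoxy member, 2.06 Å, is longer than that bond at the transition state of the hydrogen member, 2.02 Å. The bond orders are of Wiberg's kind, in the IAO basis, at B3LYP-D3(BJ)/def2-SVP. On the progress of that bond, the share of its change in bond order that C9-C2 has made at the transition state of the hydrogen member, 50%, and that at the transition state of the methoxy member, 48%, are about the same.

The other new bond is C5-O7, at the opposite end of the chain. C5-O7 at the transition state of the methoxy member, 1.99 Å, is shorter than that bond at the transition state of the hydrogen member, 2.07 Å. For its progress, C5-O7 has made 35% of its change in bond order at the transition state of the hydrogen member, and C5-O7 has made 40% of its change in bond order at the transition state of the methoxy member.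

Along the path, the transition state is central in both members. At the product end, the reaction energy in electronic energy between the separate, relaxed molecules of the two sides at ωB97M-V/def2-TZVP//B3LYP-D3(BJ)/def2-SVP in the gas phase for the hydrogen member, -29.3 kcal/mol, is lower than that for the methoxy member, -22.7 kcal/mol. In a second comparison of barriers, the barrier in electronic energy above the separated molecules at B3LYP-D3(BJ)/def2-SVP in the gas phase for the methoxy member, 20.0 kcal/mol, is higher than that for the hydrogen member, 17.4 kcal/mol.

And the C5-O7 distance at the transition state: does it go along with the barrier here?

In this pair the lower barrier in electronic energy above the separated molecules at ωB97M-V/def2-TZVP//B3LYP-D3(BJ)/def2-SVP in the gas phase goes with the longer C5-O7 distance at the transition state.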